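`C[C:8](C)=[N+:6]([C:4](=O)O)[CH2-:9]`

Read from the drawing, one nitrogen stands at the centre of the reacting atoms. N6 has three carbon neighbours: C4 of a carboxylic acid group, the methylene end C9, and C8, to which it is drawn with a double bond and which carries two methyl groups. The reaction as drawn is `C[C:8](C)=[N+:6]([C:4](=O)O)[CH2-:9]>>C[C:8](C)=[N:6][CH2:9][C:4](=O)O`. The steps of one class all share one pattern of changing bonds between the same elements; in this step a carbon-carbon bond forms and a carbon-nitrogen bond breaks; the members are steps that start from one molecule, taken from a public data set and computed anew. The sorting looks at the changing bonds and at which of them share an atom, at nothing beyond in the molecule; the members hold up to 10 non-hydrogen atoms. C4 is a carbonyl carbon with a doubly bonded oxygen and a hydroxyl group, and N6 is its third neighbour in the reactant. In that reactant N6 bears a formal positive charge and C9, with its two hydrogens, a formal negative charge, and the molecule is neutral overall. The C4-N6 bond breaks and the C9-C4 bond forms, and the carboxylic acid group changes its point of attachment from N6 to C9. At the saddle point C4, N6 and C9 make up a three-membered ring, and C8 lies outside it. What is new in the product `C[C:8](C)=[N:6][CH2:9][C:4](=O)O` is the C9-C4 bond: C9 is a methylene carbon between N6 and the carboxylic acid group, and N6 bears no formal charge and has two carbon neighbours. Electronic energies in the gas phase, barriers from the minimum at the reactant end of the path; both levels on geometries from B3LYP-D3(BJ)/def2-SVP. This step's barrier is 22.6 kcal/mol at B3LYP/def2-SVP and 23.7 kcal/mol at B3LYP-D3(BJ)/def2-SVP: it moves by +1.1 kcal/mol. Its class, 155 steps computed alike, has a median of +0.3 kcal/mol for that change, with eight of ten from -0.3 kcal/mol to +0.8 kcal/mol: this step lies over the upper end of that span. The class's median move is small, +0.3 kcal/mol, so it is the allowance that counts; take the barrier at B3LYP/def2-SVP of a next step computed alike and add the median of its class; the barrier at B3LYP-D3(BJ)/def2-SVP should lie within 0.6 kcal/mol of that: in the class itself that held for eight of ten or more of the steps. If nothing is added, this step's barrier at B3LYP/def2-SVP is 1.1 kcal/mol off the one at B3LYP-D3(BJ)/def2-SVP; with the median added the sum reads 22.9 kcal/mol and misses by 0.8 kcal/mol: outside the allowance. This step belongs to the 155 steps counted.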